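`C=C/[CH:2]=[N+:3](/C)[CH2-:1].C/[CH:5]=[CH:9]\OC(F)(F)F`

I start with what stays the same. The partner `C=C/[CH:2]=[N+:3](/C)[CH2-:1]` is identical in both reactions: C1, N3 and C2 make up its three-atom unit, N3 carries the formal positive charge, C1 the formal negative charge, and C2 bears the vinyl group. The alkene partner keeps its methyl on C5 in both. I draw the step once, for the trifluoromethoxy member: `C=C/[CH:2]=[N+:3](/C)[CH2-:1].C/[CH:5]=[CH:9]\OC(F)(F)F>>C=C[C@@H:2]1[N:3](C)[CH2:1][C@@H:5](C)[C@H:9]1OC(F)(F)F`. I read the atoms. C1 bonds to C5 and C2 bonds to C9, so two bonds form and a ring of five atoms closes. C2-N3 drops to a single bond. C9-C5 drops to a single bond.

Now the one change. It is the group on C9. One alkene is `C/[CH:5]=[CH:9]\OC(F)(F)F`, the other is `C/[CH:5]=[CH:9]\CC#N`. The trifluoromethoxy group is joined to C9 through oxygen, the cyanomethyl group through a methylene carbon. C9 is an atom that takes a new bond, and the varied group sits directly on it. C5 is its neighbour.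

That leaves me three questions. What does this swap do to the barrier? What happens to C2-C9, the bond at the changed atom? What happens to C1-C5, the bond at the neighbouring atom?

I take the energy now. The setting, unless another is named: electronic energy, ωB97M-V/def2-TZVP//B3LYP-D3(BJ)/def2-SVP, the gas phase, with a barrier measured from the separated molecules. The members are compared by their endo transition states, and the exo ones are left out. In the calculation, from the trifluoromethoxy member to the cyanomethyl member the barrier in electronic energy above the separated molecules at ωB97M-V/def2-TZVP//B3LYP-D3(BJ)/def2-SVP in the gas phase goes down by 1.6 kcal/mol, from 3.0 kcal/mol to 1.4 kcal/mol.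

Next I go to the transition states, and I take the bond at the changed atom. Here C2-C9 at the transition state of the trifluoromethoxy member, 2.45 Å, is shorter than that bond at the transition state of the cyanomethyl member, 2.55 Å. Then I move one atom along, to the bond at C5. Here C1-C5 at the transition state of the trifluoromethoxy member, 2.30 Å, is longer than that bond at the transition state of the cyanomethyl member, 2.23 Å. I set the two bonds against each other within each member. For one, C2-C9 at the transition state of the trifluoromethoxy member, 2.45 Å, is longer than C1-C5, 2.30 Å. For the other, C2-C9 at the transition state of the cyanomethyl member, 2.55 Å, is longer than C1-C5, 2.23 Å.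

How far has each new bond come? By bond order is meant the Wiberg bond order in the IAO basis, at B3LYP-D3(BJ)/def2-SVP. The optimised structures have it this way: the two members are about the same in the share of its change in bond order that C2-C9 has made and the share of its change in bond order that C1-C5 has made, all at the transition state. Where on the path do these saddle points stand? In the calculation, the transition state is early in both members.

Now I look at where the step ends. Both products are the closed ring, with the varied group still on C9. For these, the reaction energy in electronic energy between the separate, relaxed molecules of the two sides at ωB97M-V/def2-TZVP//B3LYP-D3(BJ)/def2-SVP in the gas phase for the trifluoromethoxy member, -69.6 kcal/mol, and that for the cyanomethyl member, -70.0 kcal/mol, are about the same.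

One check remains, with the method behind the geometries. There, the barrier in electronic energy above the separated molecules at B3LYP-D3(BJ)/def2-SVP in the gas phase for the cyanomethyl member, -2.3 kcal/mol, is lower than that for the trifluoromethoxy member, 0.2 kcal/mol.

Does the C1-C5 distance at the transition state go along with the barrier here?

In this pair the lower barrier in electronic energy above the separated molecules at ωB97M-V/def2-TZVP//B3LYP-D3(BJ)/def2-SVP in the gas phase goes with the shorter C1-C5 distance at the transition state.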